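Notes to self on what "the barrier" means for this cycloaddition. Start with the drawn structures. The diene `[CH2:8]=[CH:3]/[CH:4]=[CH:6]/Cl` carries a chlorine on C6, one end of the four-carbon chain; the other end, C8, is a plain methylene. The partner `C[N:9]=[O:2]` has a methyl group on N9, and O2 carries nothing. In labelled form the step is `Cl/[CH:6]=[CH:4]/[CH:3]=[CH2:8].C[N:9]=[O:2]>>C[N:9]1[CH2:8][CH:3]=[CH:4][C@H:6](Cl)[O:2]1`.

Two bonds form: C8-N9 closes at the methylene end, and C6-O2 closes at the chlorinated end. C3-C4 rises to a double bond. C8-C3 drops to a single bond, C4-C6 drops to a single bond, and N9-O2 drops to a single bond. The product `C[N:9]1[CH2:8][CH:3]=[CH:4][C@H:6](Cl)[O:2]1` is a six-membered ring in which C6 holds both chlorine and oxygen. At the transition state the reacting atoms form a ring of six atoms, and the shape is exo.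

How high is the saddle point, and how does the answer depend on which kind of energy I quote? Convention before anything else: barriers are counted from the separated molecules; unless something else is named they are given in electronic energy, in the gas phase, at ωB97M-V/def2-TZVP//B3LYP-D3(BJ)/def2-SVP.

For the bare climb the calculation gives a barrier of 21.4 kcal/mol in electronic energy above the separated molecules at ωB97M-V/def2-TZVP//B3LYP-D3(BJ)/def2-SVP in the gas phase.

Next kind along the ladder: going from electronic energy to electronic energy with zero-point energy at B3LYP-D3(BJ)/def2-SVP in the gas phase raises the barrier, counted from the separated molecules, by 2.3 kcal/mol. The corresponding entry in my notes is a barrier of 23.7 kcal/mol in electronic energy with zero-point energy above the separated molecules at ωB97M-V/def2-TZVP//B3LYP-D3(BJ)/def2-SVP in the gas phase.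

The enthalpy of activation is the difference in enthalpy between the transition state and the reactants, meaning the electronic energy plus zero-point and thermal contributions and the pressure-volume term. Computed for this step, it is a barrier of 22.6 kcal/mol in enthalpy above the separated molecules at ωB97M-V/def2-TZVP//B3LYP-D3(BJ)/def2-SVP in the gas phase.

What does the free energy do to the count? Here going from electronic energy to free energy (harmonic, 1 atm) at B3LYP-D3(BJ)/def2-SVP in the gas phase raises the barrier, counted from the separated molecules, by 15.0 kcal/mol. The saddle point then stands at a barrier of 36.5 kcal/mol in free energy (harmonic, 1 atm) above the separated molecules at ωB97M-V/def2-TZVP//B3LYP-D3(BJ)/def2-SVP in the gas phase.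

Changing only the standard state leaves a barrier of 34.6 kcal/mol in free energy (harmonic, 1 M) above the separated molecules at ωB97M-V/def2-TZVP//B3LYP-D3(BJ)/def2-SVP in the gas phase.

Last variable, the treatment of the low modes. At the one-molar standard state that treatment yields a barrier of 34.8 kcal/mol in free energy (low modes after Grimme, 1 M) above the separated molecules at ωB97M-V/def2-TZVP//B3LYP-D3(BJ)/def2-SVP in the gas phase. At one atmosphere the same saddle point has a barrier of 36.7 kcal/mol in free energy (low modes after Grimme, 1 atm) above the separated molecules at ωB97M-V/def2-TZVP//B3LYP-D3(BJ)/def2-SVP in the gas phase.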